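Which bonds have to be made and which broken in `N#C[C:6]1=[C:8](C#N)[C@:2]2(c3cccc(F)c3)[CH:5]=[CH:3][C@H:11]1[CH2:7][CH2:4]2>>N#C[c:6]1[c:8](C#N)[c:2](-c2cccc(F)c2)[cH:5][cH:3][cH:11]1.[CH2:7]=[CH2:4]`?

Two bonds break, C2-C4 and C11-C7, and no bond appears between atoms that were apart in the reactant.

The step drawn here, read from left to right, is a retro-Diels-Alder loss of an alkene from a bicyclooctadiene to an arene.

The reactant is a bicycle with C2 and C11 as its bridgeheads. Three bridges join them: C8 and C6, linked by a double bond; C5 and C3, also linked by a double bond; and C4 and C7, linked by a single bond. C2 carries a fluorophenyl group, with the fluorine meta to the ring's point of attachment, and has no hydrogen. C11 carries one hydrogen. C8 and C6 each carry a cyano group, C5 and C3 each carry one hydrogen, and C4 and C7 are methylene carbons.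

The product side holds two separate molecules. One is ethene, made of C7 and C4, where C7-C4 rises to a double bond. The other is a substituted benzene, whose ring is built from the two unsaturated bridges and the two bridgeheads. In that ring, C2-C8, C2-C5, C6-C11 and C11-C3, all single bonds in the reactant, gain double-bond character. C8-C6 and C3-C5, the two double bonds of the reactant, become ring bonds of the benzene. The cyano groups stand on neighbouring ring atoms, and the fluorophenyl group stands right beside one of them.

Electronic energies in the gas phase are used throughout; a reaction energy is the difference between the separate, relaxed molecules of the two sides; both levels are run on one set of geometries, from B3LYP-D3(BJ)/def2-SVP.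

This step's reaction energy is -0.4 kcal/mol at B3LYP-D3(BJ)/def2-SVP and 3.5 kcal/mol at ωB97M-V/def2-TZVP; the shift is +3.9 kcal/mol; the reaction energy's sign turns between the two levels.

In this class, with 149 steps counted, the same change of level shifts the reaction energy by +3.6 kcal/mol in the median, by +2.4 kcal/mol to +5.3 kcal/mol in eight of ten; among those counted, this step lies inside that span.

As to a further step of the class, its reaction energy at B3LYP-D3(BJ)/def2-SVP plus 3.6 kcal/mol stands for the one at ωB97M-V/def2-TZVP; 1.7 kcal/mol is the margin, as far as that span reaches from the median; it is the shift's spread that the margin measures: how near either level comes to the true value is another matter.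

Worked on this step, -0.4 kcal/mol plus 3.6 kcal/mol makes 3.2 kcal/mol, against 3.5 kcal/mol at ωB97M-V/def2-TZVP; the difference, 0.3 kcal/mol, is inside the margin.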